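Question: for the step `CC(C)[C:1](=[CH2:2])[CH2:3][S@@:6](C)=[O:5]>>CC(C)[C:1]([CH2:2][O:5][S:6]C)=[CH2:3]`, how high is the barrier at each of the levels of theory available, what is the reaction energy at each, and what is the shift of each barrier against the level at which the geometry was found?

In the reactant `[CH2:2]=[C:1]([CH2:3][S@@:6](C)=[O:5])C(C)C`, C1 carries an isopropyl group and is doubly bonded to C2, a terminal methylene carbon. C1 is singly bonded to C3, a methylene carbon that joins the alkene to S6. S6 carries a methyl group and is doubly bonded to O5. Read along the chain, C2, C1, C3, S6 and O5 are connected in that order, so C2 and O5 are its two ends. In the product `[CH2:3]=[C:1]([CH2:2][O:5][S:6]C)C(C)C`, O5 is bonded to both C2 and S6, S6 keeps its methyl group, and C3 is now the terminal methylene carbon. Comparing the two drawings, C2-O5 forms and C3-S6 breaks. C2-C1 drops to a single bond, C1-C3 rises to a double bond, and S6-O5 drops to a single bond.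

As drawn, from left to right, this step is a [2,3]-sigmatropic rearrangement of an allylic sulfoxide or selenoxide (the Mislow-Evans type).

At the saddle point the reacting atoms form a ring of five atoms. The saddle point and the minima on both sides were optimised at B3LYP-D3(BJ)/def2-SVP, and each other level here is a single point on those geometries. How high is the barrier at the level of the geometry, and where does the product lie relative to the reactant?

What follows is electronic energy at B3LYP-D3(BJ)/def2-SVP in the gas phase wherever nothing else is named, with each barrier counted from the reactant at its lowest located minimum. The calculation finds a barrier in electronic energy above the reactant at its lowest located minimum at B3LYP-D3(BJ)/def2-SVP in the gas phase that comes to 13.7 kcal/mol. Between the two sides there is a -9.7 kcal/mol reaction energy in electronic energy between the separate, relaxed molecules of the two sides at B3LYP-D3(BJ)/def2-SVP in the gas phase.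

What happens when the basis set alone changes? The next level has the functional name of the geometry's level and a different basis set. It gives a barrier in electronic energy above the reactant at its lowest located minimum at B3LYP-D3(BJ)/def2-TZVP//B3LYP-D3(BJ)/def2-SVP in the gas phase that comes to 21.7 kcal/mol. Its figure for the two sides is a 3.8 kcal/mol reaction energy in electronic energy between the separate, relaxed molecules of the two sides at B3LYP-D3(BJ)/def2-TZVP//B3LYP-D3(BJ)/def2-SVP in the gas phase. In electronic energy in the gas phase, the change from B3LYP-D3(BJ)/def2-SVP to B3LYP-D3(BJ)/def2-TZVP//B3LYP-D3(BJ)/def2-SVP raises the barrier, counted from the reactant at its lowest located minimum, by 8.0 kcal/mol.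

Now a second functional, on the basis set of the geometry's level. This step has a barrier in electronic energy above the reactant at its lowest located minimum at PBE0-D3(BJ)/def2-SVP//B3LYP-D3(BJ)/def2-SVP in the gas phase that comes to 17.7 kcal/mol. Beside it stands a -8.1 kcal/mol reaction energy in electronic energy between the separate, relaxed molecules of the two sides at PBE0-D3(BJ)/def2-SVP//B3LYP-D3(BJ)/def2-SVP in the gas phase. In electronic energy in the gas phase, the change from B3LYP-D3(BJ)/def2-SVP to PBE0-D3(BJ)/def2-SVP//B3LYP-D3(BJ)/def2-SVP raises the barrier, counted from the reactant at its lowest located minimum, by 4.0 kcal/mol.

Two levels remain, and they share a third functional on two different basis sets. The one with the Pople basis set gives a barrier in electronic energy above the reactant at its lowest located minimum at M06-2X/6-31G(d)//B3LYP-D3(BJ)/def2-SVP in the gas phase that comes to 21.4 kcal/mol. For the two sides it has a -11.3 kcal/mol reaction energy in electronic energy between the separate, relaxed molecules of the two sides at M06-2X/6-31G(d)//B3LYP-D3(BJ)/def2-SVP in the gas phase. In electronic energy in the gas phase, the change from B3LYP-D3(BJ)/def2-SVP to M06-2X/6-31G(d)//B3LYP-D3(BJ)/def2-SVP raises the barrier, counted from the reactant at its lowest located minimum, by 7.7 kcal/mol.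

The remaining level gives a barrier in electronic energy above the reactant at its lowest located minimum at M06-2X/def2-TZVP//B3LYP-D3(BJ)/def2-SVP in the gas phase that comes to 27.3 kcal/mol. Its value for the two sides is a -0.8 kcal/mol reaction energy in electronic energy between the separate, relaxed molecules of the two sides at M06-2X/def2-TZVP//B3LYP-D3(BJ)/def2-SVP in the gas phase. In electronic energy in the gas phase, the change from B3LYP-D3(BJ)/def2-SVP to M06-2X/def2-TZVP//B3LYP-D3(BJ)/def2-SVP raises the barrier, counted from the reactant at its lowest located minimum, by 13.6 kcal/mol. Outside that comparison, ωB97M-V/def2-TZVP, which benchmarks usually find more accurate, gives this step a barrier of 28.2 kcal/mol and a reaction energy of +1.5 kcal/mol on the same geometries. By experiment, the equilibrium between an allylic sulfoxide and its sulfenate usually lies on the side of the sulfoxide.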